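`C/[CH:2]=[CH:3]/[CH:5]=[CH2:8].CC(=O)/[CH:6]=[CH:9]/Cl`

Look at the ring of atoms in which the bonds change: at the saddle point the reacting atoms C8, C5, C3, C2, C9 and C6 form a ring of six. You can read every change off the drawn structures. The diene `C/[CH:2]=[CH:3]/[CH:5]=[CH2:8]` meets its partner `CC(=O)/[CH:6]=[CH:9]/Cl`, and the whole step is `C/[CH:2]=[CH:3]/[CH:5]=[CH2:8].CC(=O)/[CH:6]=[CH:9]/Cl>>CC(=O)[C@H:6]1[CH2:8][CH:5]=[CH:3][C@@H:2](C)[C@@H:9]1Cl`. Two bonds form. C8-C6 is a new bond, and C2-C9 is a new bond as well. What happens to the double bonds? C8-C5 drops to a single bond, C3-C2 drops to a single bond, and C6-C9 drops to a single bond. C5-C3 rises to a double bond. The diene reacts in its s-cis shape, and the transition state is the endo one. The product `CC(=O)[C@H:6]1[CH2:8][CH:5]=[CH:3][C@@H:2](C)[C@@H:9]1Cl` carries the acetyl group on C6, the chlorine on C9 and the methyl group on C2.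

The saddle point and the minima on both sides were optimised at B3LYP-D3(BJ)/def2-SVP; every other level named below is a single point on those geometries. Here are the open questions. How high is the barrier? And what does each other level do to that number?

You need a convention for the energies: barriers are counted from the separated molecules; unless something else is named they are given in electronic energy, in the gas phase, at B3LYP-D3(BJ)/def2-SVP.

Begin with the dispersion term of the geometry's own level: at B3LYP-D3(BJ)/def2-SVP, in electronic energy, the D3(BJ) dispersion term lowers the barrier, counted from the separated molecules, by 12.5 kcal/mol. Next come the two levels that share a name and differ in basis set. For the one, in electronic energy in the gas phase, the change from B3LYP-D3(BJ)/def2-SVP to M06-2X/6-31G(d)//B3LYP-D3(BJ)/def2-SVP raises the barrier, counted from the separated molecules, by 2.4 kcal/mol. For the other, in electronic energy in the gas phase, the change from B3LYP-D3(BJ)/def2-SVP to M06-2X/def2-TZVP//B3LYP-D3(BJ)/def2-SVP raises the barrier, counted from the separated molecules, by 5.7 kcal/mol. Two levels remain. For one of them the calculation finds that in electronic energy in the gas phase, the change from B3LYP-D3(BJ)/def2-SVP to PBE0-D3(BJ)/def2-TZVP//B3LYP-D3(BJ)/def2-SVP raises the barrier, counted from the separated molecules, by 1.8 kcal/mol. For the remaining one, in electronic energy in the gas phase, the change from B3LYP-D3(BJ)/def2-SVP to ωB97M-V/def2-TZVP//B3LYP-D3(BJ)/def2-SVP raises the barrier, counted from the separated molecules, by 6.5 kcal/mol.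

Where do the two sides of the reaction stand? Computed on the optimised minima, the step has a reaction energy in electronic energy between the separate, relaxed molecules of the two sides at B3LYP-D3(BJ)/def2-SVP in the gas phase that comes to -45.2 kcal/mol. The single points include a reaction energy in electronic energy between the separate, relaxed molecules of the two sides at M06-2X/def2-TZVP//B3LYP-D3(BJ)/def2-SVP in the gas phase that comes to -44.7 kcal/mol.

Now you can ask for the barriers themselves, level by level: on the geometries optimised at B3LYP-D3(BJ)/def2-SVP, the saddle point's and those of the minima on both sides, the barrier in electronic energy above the separated molecules in the gas phase comes to 10.3 kcal/mol at B3LYP-D3(BJ)/def2-SVP, 22.9 kcal/mol at B3LYP/def2-SVP, 12.8 kcal/mol at M06-2X/6-31G(d), 16.1 kcal/mol at M06-2X/def2-TZVP, 12.2 kcal/mol at PBE0-D3(BJ)/def2-TZVP and 16.8 kcal/mol at ωB97M-V/def2-TZVP.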